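What happens at the reacting atoms in `C/[C:1](=[CH:8]/[C:7](c1ccoc1)=[O:2])[O:4][CH:3]=O>>C[C:1](/[CH:8]=[C:7](/c1ccoc1)[O:2][CH:3]=O)=[O:4]`, and what barrier does the step carry? The bond to be made is O2-C3, and the bond to be broken is O4-C3. As drawn, from left to right, this step is a 1,5-shift of an acyl group between the two oxygens of an enol ester of a 1,3-dicarbonyl compound. In the reactant, the carbon-carbon double bond of the enol ester lies between C1 and C8. C1 bears a methyl group and O4, while C8 bears one hydrogen and C7. O4 links C1 to C3, the carbon of a formyl group, and C3 bears one hydrogen and a doubly bonded oxygen that carries no label. C7 is a ketone carbon: O2 is its carbonyl oxygen, and its other substituent is a furan ring, joined through a ring carbon that has no bond to the ring oxygen. That ring has five atoms, four carbons and one oxygen, and none of its bonds changes in the step. As drawn, O4 and C7 stand cis to each other across the double bond between C1 and C8. Four further bonds of the chain change their order. C7-C8 rises to a double bond, and C8-C1 drops to a single bond. C1-O4 rises to a double bond, and O2-C7 drops to a single bond. The product is again an enol ester, now with the formyl group on O2 and its carbon-carbon double bond between C7 and C8, where C1 and O2 stand cis to each other. C1 is now a ketone carbon, with O4 as its carbonyl oxygen. Barriers from the reactant at its lowest located minimum, in electronic energy, in the gas phase, on geometries optimised at B3LYP-D3(BJ)/def2-SVP. Between M06-2X/def2-TZVP and ωB97M-V/def2-TZVP this step's barrier moves by -1.7 kcal/mol: from 13.6 kcal/mol to 11.9 kcal/mol. Of its class 160 steps are computed alike: for them that move has a median of -2.1 kcal/mol, and eight of ten lie between -2.6 kcal/mol and -1.7 kcal/mol: this step lies at the upper edge of that span. The barrier at M06-2X/def2-TZVP with the class's median added came within 0.5 kcal/mol of the barrier at ωB97M-V/def2-TZVP in eight of ten or more of these steps: allow for as much on a next step of the class. On this step itself 13.6 kcal/mol with the median added gives 11.5 kcal/mol, 0.4 kcal/mol from the 11.9 kcal/mol at ωB97M-V/def2-TZVP: within that allowance.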